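Which bonds change in `C[S@@:2](=[O:9])[CH2:4][CH2:3]c1ccco1>>C[S:2][OH:9].c1coc([CH:3]=[CH2:4])c1`, what barrier does this step have, and what is to be allowed for on a next step of its class?

The bond to be made is H3-O9; the bonds to be broken are H3-C3 and C4-S2. As drawn, from left to right, this step is a sulfoxide syn elimination.

The reactant, `C[S@@:2](=[O:9])[CH2:4][CH2:3]c1ccco1`, is a sulfoxide with a chain of two carbons on sulfur. S2 bears a methyl group, the oxygen O9 through a bond drawn double, and the methylene carbon C4, and its configuration is drawn as defined. C4 bears two hydrogens and is joined to C3. C3 is also a methylene carbon: one of its two hydrogens is H3, and its remaining substituent is a furan ring. That ring has five atoms, one of them oxygen, and it is attached through the ring carbon next to that oxygen.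

The hydrogen H3 leaves C3 and ends on O9, an atom of the same molecule, and O9 stays attached to S2. C4-S2 breaks. Sulfur and the carbon chain end up in separate molecules. The methyl group and the furan ring take part in none of these changes.

Two molecules stand on the right. One is `C[S:2][OH:9]`, where H3-O9 is the new bond and S2 bears the methyl group and a singly bound O9. The other is `[CH2:4]=[CH:3]c1ccco1`, where C3-C4 rises to a double bond; C3 now bears one hydrogen and the furan ring, and C4 two hydrogens.

Gas phase, electronic energies, barriers from the reactant at its lowest located minimum; the geometries come from B3LYP-D3(BJ)/def2-SVP. The barrier of this step: 19.3 kcal/mol at B3LYP-D3(BJ)/def2-SVP; 32.0 kcal/mol at ωB97M-V/def2-TZVP; the move, +12.7 kcal/mol. Among the 48 steps of its class computed alike the median move is +12.1 kcal/mol; between +10.3 kcal/mol and +13.9 kcal/mol lie eight of ten: this step lies inside that span. What to allow for on a next step of this class computed alike: 1.8 kcal/mol around the barrier at B3LYP-D3(BJ)/def2-SVP with the class's median added, as in eight of ten or more of these steps. On this step itself 19.3 kcal/mol with the median added gives 31.4 kcal/mol, 0.6 kcal/mol from the 32.0 kcal/mol at ωB97M-V/def2-TZVP: within that allowance; without the median added the miss is 12.7 kcal/mol; this step is one of the 48 steps counted.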